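Let us look at the two ends before anything else. We write the reaction as drawn: `COC(=O)[N:4]=[N+:2]=[N-:7].N#Cc1cccc([C:6]#[CH:1])c1>>COC(=O)[n:4]1[n:2][n:7][cH:1][c:6]1-c1cccc(C#N)c1`. In the azide chain, N4 carries the methoxycarbonyl group through its carbonyl carbon, N2 stands in the middle, and N7 is the terminal nitrogen with no substituent. On the alkyne, C6 carries a phenyl ring with a cyano group in the meta position, and C1 carries a hydrogen. So the substituted nitrogen N4 meets the substituted carbon C6, and the open end N7 meets the terminal carbon C1. Two bonds form, N4-C6 and N7-C1. The product has a ring of five atoms: N4, N2, N7, C1 and C6.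

As drawn, from left to right, this step is a 1,3-dipolar cycloaddition of an azide to an alkyne.

The saddle point and the minima on both sides were optimised at B3LYP-D3(BJ)/def2-SVP, and each further level is a single point on those geometries. How high is the barrier on the way to the ring? What is the reaction energy? And how far does each number differ from level to level?

Here the level is B3LYP-D3(BJ)/def2-SVP in the gas phase, energies are told in electronic energy and a barrier is measured from the separated molecules, save where something else is named. For the climb, the calculation gives a 13.1 kcal/mol barrier in electronic energy above the separated molecules at B3LYP-D3(BJ)/def2-SVP in the gas phase. The reaction as a whole comes out with a -63.9 kcal/mol reaction energy in electronic energy between the separate, relaxed molecules of the two sides at B3LYP-D3(BJ)/def2-SVP in the gas phase.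

We take the other levels in the order their names suggest. We begin with B3LYP/def2-SVP, which keeps the basis set of the geometry's level. Its single point yields a 20.5 kcal/mol barrier in electronic energy above the separated molecules at B3LYP/def2-SVP//B3LYP-D3(BJ)/def2-SVP in the gas phase. For the reaction it yields a -56.9 kcal/mol reaction energy in electronic energy between the separate, relaxed molecules of the two sides at B3LYP/def2-SVP//B3LYP-D3(BJ)/def2-SVP in the gas phase. Set against B3LYP-D3(BJ)/def2-SVP, B3LYP/def2-SVP//B3LYP-D3(BJ)/def2-SVP raises the barrier, counted from the separated molecules, by 7.4 kcal/mol; both barriers are in electronic energy in the gas phase.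

Then comes one basis set for another: B3LYP-D3(BJ)/6-31G(d) keeps the functional of the geometry's level. Here the saddle point carries an 11.6 kcal/mol barrier in electronic energy above the separated molecules at B3LYP-D3(BJ)/6-31G(d)//B3LYP-D3(BJ)/def2-SVP in the gas phase. The two sides of the reaction are separated by a -66.0 kcal/mol reaction energy in electronic energy between the separate, relaxed molecules of the two sides at B3LYP-D3(BJ)/6-31G(d)//B3LYP-D3(BJ)/def2-SVP in the gas phase. Set against B3LYP-D3(BJ)/def2-SVP, B3LYP-D3(BJ)/6-31G(d)//B3LYP-D3(BJ)/def2-SVP lowers the barrier, counted from the separated molecules, by 1.5 kcal/mol; both barriers are in electronic energy in the gas phase.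

Two further levels remain, each with a functional and a basis set of its own. The first of them delivers a 24.3 kcal/mol barrier in electronic energy above the separated molecules at M06-2X/def2-TZVP//B3LYP-D3(BJ)/def2-SVP in the gas phase. Its figure for the reaction is a -59.3 kcal/mol reaction energy in electronic energy between the separate, relaxed molecules of the two sides at M06-2X/def2-TZVP//B3LYP-D3(BJ)/def2-SVP in the gas phase. Set against B3LYP-D3(BJ)/def2-SVP, M06-2X/def2-TZVP//B3LYP-D3(BJ)/def2-SVP raises the barrier, counted from the separated molecules, by 11.2 kcal/mol; both barriers are in electronic energy in the gas phase.

The second delivers a 20.2 kcal/mol barrier in electronic energy above the separated molecules at ωB97X-D/6-311+G(d,p)//B3LYP-D3(BJ)/def2-SVP in the gas phase. For the reaction we read a -63.7 kcal/mol reaction energy in electronic energy between the separate, relaxed molecules of the two sides at ωB97X-D/6-311+G(d,p)//B3LYP-D3(BJ)/def2-SVP in the gas phase. Set against B3LYP-D3(BJ)/def2-SVP, ωB97X-D/6-311+G(d,p)//B3LYP-D3(BJ)/def2-SVP raises the barrier, counted from the separated molecules, by 7.1 kcal/mol; both barriers are in electronic energy in the gas phase.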